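Two bonds have to be made in `[CH:5]#[N+:7][CH2-:6].CC(C)C[C:4]#[CH:8]>>CC(C)C[C:4]1=[CH:8][CH2:6][N:7]=[CH:5]1`: C5-C4 and C6-C8, and the drawing marks none as broken. Take nothing on trust and read the atoms off the labels. In `[CH:5]#[N+:7][CH2-:6]`, C5 carries one hydrogen and is joined to N7, N7 bears the formal positive charge, and C6 is a methylene end with the formal negative charge, bonded to N7. In `CC(C)C[C:4]#[CH:8]`, C4 bears the isobutyl group and C8 carries one hydrogen.

The step drawn here, read from left to right, is a 1,3-dipolar cycloaddition of a nitrile ylide to an alkyne.

C5-C4 ties the carbon with the hydrogen in the ylide to the carbon with the isobutyl group, and C6-C8 ties the methylene end to the other alkyne carbon. C4-C8 and C5-N7 are each drawn triple on the left and double on the right. N7-C6 is drawn single on both sides. The drawn product, `CC(C)C[C:4]1=[CH:8][CH2:6][N:7]=[CH:5]1`, holds a five-membered ring. Walk the labels round it: C4 to C5, C5 to N7, N7 to C6, C6 to C8, and C8 back to C4.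

Three things stay open: where the transition state lies, how high it stands, and how far C5-C4 and C6-C8 have come by the close of the stretch. A sceptic wants the terms pinned down before any height is quoted. What follows is electronic energy at B3LYP-D3(BJ)/def2-SVP in the gas phase wherever nothing else is named, with each barrier counted from the complex of the two partners. Charges are IAO charges and bond orders are Wiberg bond orders in the IAO basis.

How far apart do C5 and C4 stand, and C6 and C8, at the opening of the stretch? At 3% of the stretch of the path in which the bonds change the electronic energy at B3LYP-D3(BJ)/def2-SVP in the gas phase is 9.0 kcal/mol above the complex of the two partners, with C5-C4 at 2.72 Å (bond order 0.06), C6-C8 at 2.71 Å (0.06).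

Where does the transition state lie? The transition state comes at 27% of the stretch of the path in which the bonds change. And what do C5-C4 and C6-C8 look like at that very place? At 27% of the stretch of the path in which the bonds change the electronic energy at B3LYP-D3(BJ)/def2-SVP in the gas phase is 12.9 kcal/mol above the complex of the two partners, with C5-C4 at 2.46 Å (bond order 0.21), C6-C8 at 2.43 Å (0.23). How far have the two forming bonds gone there, on the measure of bond order? The two forming bonds have made 21% of their change in bond order at the transition state, on average: by that measure (under 40% early, over 60% late) it is early; where it lies on the way, in per cent of the stretch, is another measure.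

How high does the transition state stand? The computed answer is a 12.9 kcal/mol barrier in electronic energy above the complex of the two partners at B3LYP-D3(BJ)/def2-SVP in the gas phase. Beside it stands a 14.1 kcal/mol barrier in electronic energy above the complex of the two partners at ωB97M-V/def2-TZVP//B3LYP-D3(BJ)/def2-SVP in the gas phase. The path runs in one stage.

What do C5-C4 and C6-C8 show near the close of the stretch? At 97% of the stretch of the path in which the bonds change the electronic energy at B3LYP-D3(BJ)/def2-SVP in the gas phase is 68.1 kcal/mol below the complex of the two partners, with C5-C4 at 1.63 Å (bond order 0.99), C6-C8 at 1.63 Å (0.98). In the calculation, the point at 97% of that stretch is not the path's end: its energy stands 17.3 kcal/mol above the minimum at the product end of the path. The calculation gives a -85.4 kcal/mol reaction energy in electronic energy between the minima at the two ends of the path at B3LYP-D3(BJ)/def2-SVP in the gas phase.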